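`CC(C)[N+:1]([B-:6](F)(F)[CH2:9][CH:2]=[CH2:5])=[CH2:4]>>CC(C)[N:1]([B:6](F)F)[CH2:4][CH2:5][CH:2]=[CH2:9]`

`CC(C)(C)[N+:1]([B-:6](F)(F)[CH2:9][CH:2]=[CH2:5])=[CH2:4]>>CC(C)(C)[N:1]([B:6](F)F)[CH2:4][CH2:5][CH:2]=[CH2:9]`

Each of the two reactions drawn here, read from left to right, is a transfer of the allyl group from boron to the imine carbon within the adduct of an allylborane with an imine, over a ring of six, giving an aminoborane.

One change separates the two structures: the group on N1, isopropyl in the isopropyl member and tert-butyl in the tert-butyl member. The carbon of that group bonded to N1 carries two methyl groups and a hydrogen in the isopropyl member, three methyl groups in the tert-butyl member. Everything else in the two drawings is identical. Each reactant has N1 doubly bonded to the methylene carbon C4 and singly bonded to B6, with a positive formal charge on N1 and a negative one on B6. B6 holds two fluorines and the allyl chain: C9 on boron, then C2, then the terminal C5, with the double bond between C2 and C5. In both reactions C5-C4 forms and C9-B6 breaks. C2-C9 rises to a double bond, C5-C2 drops to a single bond, and N1-C4 drops to a single bond. Going round the ring: N1, C4, C5, C2, C9, B6. The varied group stands outside it, on N1, one bond from C4 and one bond from B6; none of the group's own bonds changes. Each product is an uncharged aminoborane: N1 keeps its group and B6, which holds just its two fluorines, and carries a butenyl chain running C4, C5, C2, C9, with a terminal double bond between C2 and C9.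

One set of geometries, from B3LYP-D3(BJ)/def2-SVP, serves both kinds of energy, and the harmonic frequencies come from there too; all barriers here come from one level, B3LYP-D3(BJ)/def2-SVP, in the gas phase; two barriers that lie 1.0 kcal/mol or less apart count as too close to call; a barrier means, for both members, the height above the reactant at its lowest located minimum; 298.15 K and 1 atm, ideal gas, are the conditions of the free energies.

In electronic energy one finds a barrier of 7.1 kcal/mol for the isopropyl member and of 8.3 kcal/mol for the tert-butyl member; the isopropyl member's is the lower by 1.2 kcal/mol.

In free energy the calculation gives 8.9 kcal/mol for the isopropyl member and 10.3 kcal/mol for the tert-butyl member: the two lie 1.4 kcal/mol apart, and the isopropyl member has the lower barrier.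

The isopropyl member's barrier moves by +1.8 kcal/mol from electronic energy to free energy, the tert-butyl member's by +2.0 kcal/mol; with its sign, as the tert-butyl member's barrier less the isopropyl member's, the gap reads +1.2 kcal/mol and then +1.4 kcal/mol: a move of 0.2 kcal/mol.

Over 101 counted pairs, made of 97 reactions of this class, a single barrier moves by a median of 1.6 kcal/mol, the gap of a pair by a median of 0.3 kcal/mol, signs left aside; eight of ten gaps stay within 0.7 kcal/mol; among the 71 pairs with a called gap in electronic energy the order is the same in free energy for 64, the other way round for none and too close to call for 7; this pair is among those counted.

Should a further pair of this class come up, the gap in free energy is usually found within 0.7 kcal/mol of the gap in electronic energy; the barriers themselves move at least twice as far: 1.6 kcal/mol in the median against 0.3 kcal/mol; the 0.7 kcal/mol comes from the spread of the gaps' moves and says nothing of the error of the harmonic treatment.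

The gap of this pair moves by 0.2 kcal/mol, which lies within the 0.7 kcal/mol that covers eight cases of ten; the pair's order holds: the isopropyl member has the lower barrier in electronic energy and in free energy.

How often such an estimate holds was counted on some computed cases of the class; for further cases it may hold less often.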